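`COC/[C:7](C)=[S+:8]/[O-:3].COC(=O)[CH:1]=[CH2:9]>>COC[C@@:7]1(C)[S:8][O:3][C@@H:1](C(=O)OC)[CH2:9]1`

`C/[C:7](C1OCCO1)=[S+:8]\[O-:3].COC(=O)[CH:1]=[CH2:9]>>COC(=O)[C@H:1]1[O:3][S:8][C@@:7](C)(C2OCCO2)[CH2:9]1`

The two reactions shown share their class: either one, taken from left to right as drawn, is a 1,3-dipolar cycloaddition of a sulfine (a thiocarbonyl oxide) to an alkene.

In both the methoxymethyl member and the 1,3-dioxolan-2-yl member, the left-hand side holds the same alkene, whose C1 carries a methoxycarbonyl group and whose C9 is a methylene end, and a sulfine in which C7 carries a methyl group and is double-bonded to S8, with O3 on S8. As drawn, S8 bears a positive formal charge and O3 a negative one. The right-hand side of each reaction is one neutral molecule with a ring of five atoms, running C7, S8, O3, C1, C9 and back to C7. Two bonds form in each reaction: C7-C9 joins the sulfine carbon to the methylene end of the alkene, and O3-C1 joins the sulfine oxygen to the carbon bearing the methoxycarbonyl group. C7-S8 drops to a single bond, and C9-C1 drops to a single bond. The formal charges on S8 and O3 are gone. The one group that is changed stands on C7, an atom whose bonds change, on the left-hand side and on the right-hand side alike: a methoxymethyl group in the methoxymethyl member, bound through its methylene carbon, and a 1,3-dioxolan-2-yl group in the 1,3-dioxolan-2-yl member, bound through the ring carbon between its two oxygens.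

One definition serves both members: right-hand side less left-hand side, taken between the separate, relaxed molecules of the two sides; the level B3LYP-D3(BJ)/def2-SVP and the gas phase are common to the four reaction energies; structures are not part of the comparison: reactants and products are those of B3LYP-D3(BJ)/def2-SVP, and so are the harmonic frequencies; lower means further towards the negative; at 1.0 kcal/mol or less apart, two reaction energies are too close to call; the zero-point-corrected energy of a molecule is its electronic energy together with what its harmonic vibrations hold at absolute zero. The reaction energies in electronic energy are -38.8 kcal/mol (the methoxymethyl member) and -44.3 kcal/mol (the 1,3-dioxolan-2-yl member), so that the 1,3-dioxolan-2-yl member lies 5.5 kcal/mol lower. In the zero-point-corrected energy the reaction energy of the methoxymethyl member is -34.3 kcal/mol and that of the 1,3-dioxolan-2-yl member -39.7 kcal/mol: the 1,3-dioxolan-2-yl member is lower in reaction energy by 5.4 kcal/mol. On paper, the 1,3-dioxolan-2-yl member's reaction forwards and the methoxymethyl member's backwards add up to an exchange, whose energy is the 1,3-dioxolan-2-yl member's reaction energy less the methoxymethyl member's. The step from electronic energy to the zero-point-corrected energy changes the reaction energy of the methoxymethyl member by +4.5 kcal/mol and that of the 1,3-dioxolan-2-yl member by +4.6 kcal/mol; that takes the difference from -5.5 kcal/mol to -5.4 kcal/mol: a change of 0.1 kcal/mol. In this class, where 480 pairs of 376 reactions are counted, signs aside, the median is 4.8 kcal/mol for a reaction energy's shift and 0.2 kcal/mol for a difference's change, and 0.4 kcal/mol bounds the change in eight pairs out of ten; 374 pairs can be ranked in electronic energy, and in the zero-point-corrected energy the ranking is unchanged in 360, reversed in none and lost, as too close, in 14; this pair was itself counted. Looking ahead to the next pair of this class, the difference in electronic energy serves as the estimate in the zero-point-corrected energy, to within 0.4 kcal/mol eight times out of ten; in 360 of the 374 ranked pairs the lower member stays the same; the 0.2 kcal/mol of a difference compares with 4.8 kcal/mol for a reaction energy on its own: at least double; the counts compare one setting with the other and give no verdict on the harmonic treatment. This pair: a change of 0.1 kcal/mol in the difference, within the 0.4 kcal/mol that covers eight pairs in ten; in electronic energy as in the zero-point-corrected energy, the lower reaction energy belongs to the 1,3-dioxolan-2-yl member.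

How often such an estimate holds was counted on some computed cases of the class; for further cases it may hold less often.

Oxidised sulfur needs a larger basis than def2-SVP. On the same geometries the more reliable ωB97M-V/def2-TZVP gives electronic reaction energies of -31.3 kcal/mol for the methoxymethyl member and -35.7 kcal/mol for the 1,3-dioxolan-2-yl member.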